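The bonds to account for in `O=C(C(F)(F)F)[C:5]#[N+:2][S-:8].C/[N:4]=[CH:7]/CC(F)F>>C[N:4]1[S:8][N:2]=[C:5](C(=O)C(F)(F)F)[C@@H:7]1CC(F)F` are C5-C7 and S8-N4, and both are new. Neither of them replaces a bond that breaks outright, as drawn. On the left, C5 is triple-bonded to N2, N2 carries the positive charge, and N2 is joined to S8, which carries the negative charge. C5 also holds a carbonyl carbon with a trifluoromethyl group on it. In the other molecule, N4 carries a methyl group and a double bond to C7, and C7 carries a difluoroethyl group. In the drawn product, C5-N2 drops to a double bond and C7-N4 drops to a single bond. The product holds a five-membered ring.

As drawn, from left to right, this step is a 1,3-dipolar cycloaddition of a nitrile sulfide to an imine. This way round is computed here as a rival to the other one; whether partners of these two kinds take it in an experiment is not said here.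

Anyone planning a reaction hears "the barrier" as one figure, yet one saddle point can be quoted as several. How high is this one? How far does that figure move when the method changes and the structures stay put? What does a solvent do to it? And what energy lies between the two ends of the path?

What follows is electronic energy at ωB97M-V/def2-TZVP on geometries from B3LYP-D3(BJ)/def2-SVP in the gas phase wherever nothing else is named, with each barrier counted from the separated molecules. The saddle point of this step carries a barrier of 11.7 kcal/mol in electronic energy above the separated molecules at ωB97M-V/def2-TZVP//B3LYP-D3(BJ)/def2-SVP in the gas phase.

Now the structures stay as they are and only the method changes. With the saddle point and the minima on both sides kept as optimised at B3LYP-D3(BJ)/def2-SVP, the barrier in electronic energy above the separated molecules in the gas phase comes to 5.9 kcal/mol at B3LYP-D3(BJ)/def2-SVP, 16.7 kcal/mol at B3LYP/6-31G(d), 5.4 kcal/mol at PBE0-D3(BJ)/def2-SVP, 12.8 kcal/mol at ωB97X-D/6-311+G(d,p) and 11.7 kcal/mol at ωB97M-V/def2-TZVP. Each alternative can also be held against the method that made the geometries. Set against B3LYP-D3(BJ)/def2-SVP, B3LYP/6-31G(d)//B3LYP-D3(BJ)/def2-SVP raises the barrier, counted from the separated molecules, by 10.8 kcal/mol, both in electronic energy in the gas phase. The next comparison runs the same way. Set against B3LYP-D3(BJ)/def2-SVP, PBE0-D3(BJ)/def2-SVP//B3LYP-D3(BJ)/def2-SVP moves the barrier, counted from the separated molecules, by 0.5 kcal/mol, which counts as about the same, both in electronic energy in the gas phase. Then comes the third. Set against B3LYP-D3(BJ)/def2-SVP, ωB97X-D/6-311+G(d,p)//B3LYP-D3(BJ)/def2-SVP raises the barrier, counted from the separated molecules, by 6.9 kcal/mol, both in electronic energy in the gas phase.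

Solvent comes last, with two continuum models for each of two solvents. With the first solvent, going from the gas phase to a conductor-like polarizable continuum model of acetonitrile at B3LYP-D3(BJ)/def2-SVP, in electronic energy, raises the barrier, counted from the separated molecules, by 1.4 kcal/mol, while going from the gas phase to the SMD (solvation model based on density) continuum model of acetonitrile at B3LYP-D3(BJ)/def2-SVP, in electronic energy, raises the barrier, counted from the separated molecules, by 2.1 kcal/mol. With the second solvent, going from the gas phase to a conductor-like polarizable continuum model of toluene at B3LYP-D3(BJ)/def2-SVP, in electronic energy, moves the barrier, counted from the separated molecules, by 0.8 kcal/mol, which counts as about the same, while going from the gas phase to the SMD (solvation model based on density) continuum model of toluene at B3LYP-D3(BJ)/def2-SVP, in electronic energy, raises the barrier, counted from the separated molecules, by 2.1 kcal/mol.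

That leaves the ring product and where the step leads. The step has a reaction energy in electronic energy between the minima at the two ends of the path at ωB97M-V/def2-TZVP//B3LYP-D3(BJ)/def2-SVP in the gas phase that comes to -38.8 kcal/mol. The same step shows a reaction energy in electronic energy between the minima at the two ends of the path at B3LYP-D3(BJ)/def2-SVP in the gas phase that comes to -24.7 kcal/mol.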